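`CS[C:9](=[S:7])[O:1][CH2:4][CH2:2]CC#N>>CS[C:9]([SH:7])=[O:1].N#CC[CH:2]=[CH2:4]`

`CS[C:9](=[S:7])[O:1][CH2:4][CH2:2]C(=O)C(F)(F)F>>CS[C:9]([SH:7])=[O:1].O=C(C(F)(F)F)[CH:2]=[CH2:4]`

The two reactions drawn here belong to one class: read from left to right, each is a Chugaev elimination.

Both the cyanomethyl member and the trifluoroacetyl member keep one and the same working end: a xanthate ester, in which C9 carries a methylthio group, a double bond to S7 and a single bond to O1. O1 is bonded to the methylene carbon C4, and C4 is bonded to C2, which bears H2.

In both reactions H2 passes from C2 to S7: the H2-S7 bond forms, the H2-C2 bond breaks, and the C4-O1 bond breaks as well. The C2-C4 bond rises to a double bond, the O1-C9 bond rises to a double bond, and the C9-S7 bond drops to a single bond.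

The one change is the group on C2, the atom that gives up H2. In the cyanomethyl member, a methylene carbon bearing a cyano group is bonded to C2. In the trifluoroacetyl member, a carbonyl carbon bearing a trifluoromethyl group is bonded to C2. No bond inside either group forms or breaks.

Each reaction gives two molecules. One is common to both: C9 now carries the methylthio group, a double bond to O1, and S7 as a thiol sulfur holding the former H2. The other is an alkene with its double bond between C2 and C4 and the group still on C2: a nitrile from the cyanomethyl member, a ketone from the trifluoroacetyl member.

Gaps of 1.0 kcal/mol or less are left uncalled; one set of geometries, from the gas phase, serves both media; the kind of energy and the level stay the same throughout: electronic energy, at B3LYP-D3(BJ)/def2-SVP; either member's barrier starts from the reactant at its lowest located minimum.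

In the gas phase one finds a barrier of 41.0 kcal/mol for the cyanomethyl member and of 33.5 kcal/mol for the trifluoroacetyl member: the two lie 7.5 kcal/mol apart, and the trifluoroacetyl member has the lower barrier.

The barriers in a conductor-like polarizable continuum model of acetonitrile are 40.0 kcal/mol for the cyanomethyl member and 33.4 kcal/mol for the trifluoroacetyl member; the gap is 6.6 kcal/mol, and the lower barrier is the trifluoroacetyl member's.

The change from the gas phase to the conductor-like model of acetonitrile moves the cyanomethyl member's barrier by -1.0 kcal/mol and the trifluoroacetyl member's by -0.1 kcal/mol: the gap (the trifluoroacetyl member's barrier less the cyanomethyl member's) goes from -7.5 kcal/mol to -6.6 kcal/mol and so moves by 0.9 kcal/mol.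

Among 117 counted pairs that 137 reactions of the class form, by size, the median move is 1.6 kcal/mol for a barrier and 0.6 kcal/mol for a gap, and eight gaps of ten move by 1.4 kcal/mol or less; counted over the 85 pairs whose gap is called in the gas phase: the same order in the conductor-like model of acetonitrile in 73, the other order in none, too close to call in 12; the count takes in this pair too.

For a further pair of this class, carry the gap over from the gas phase to the conductor-like model of acetonitrile unchanged and allow 1.4 kcal/mol, which covers eight cases of ten; a single barrier is another matter: its median move, 1.6 kcal/mol, is at least twice the gap's, 0.6 kcal/mol; these numbers leave aside how near the continuum model comes to the truth.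

This pair's gap moves by 0.9 kcal/mol, within the allowance of 1.4 kcal/mol; the trifluoroacetyl member has the lower barrier in the gas phase and in the conductor-like model of acetonitrile alike: the order holds.

How often such an estimate holds was counted on some computed cases of the class; for further cases it may hold less often.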